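Student: If somebody sees only the structures of a step, how close can that person come to its barrier and to the look of its transition state?

Tutor: Let us begin with what the forecaster could see, and what it could not. It saw the reaction as drawn, `C[c:3]1[n:1][n:9][cH:7][n:11][n:6]1.N#C/[CH:8]=[CH:4]/C(F)(F)F>>C[C@@:3]12[N:1]=[N:9][C@@H:7]([N:11]=[N:6]1)[C@H:8](C#N)[C@H:4]2C(F)(F)F`, along with the bonds that change, the level of theory, the medium and what was asked. It saw no number of the calculation.

The step drawn here, read from left to right, is a Diels-Alder reaction of an azine with an alkene or allene.

Partner A is `C[c:3]1[n:1][n:9][cH:7][n:11][n:6]1`, which bears N1, C3, N6, C7, N9 and N11, and partner B is `N#C/[CH:8]=[CH:4]/C(F)(F)F`, which bears C4 and C8. Read the drawing slowly with me. Partner A is a six-membered ring with four nitrogens and two carbons: C3 carries the methyl group, C7 carries a hydrogen, and each of these carbons is bonded to two ring nitrogens. Partner B is an alkene: C4 carries the trifluoromethyl group and C8 carries the cyano group. Two bonds form, C3-C4 and C7-C8. C4-C8 drops to a single bond, N1-N9 and N6-N11 each rise to a double bond, and C3-N1, C3-N6, N9-C7 and N11-C7 each drop to a single bond. The drawn product is a cage in which C3 and C7 are linked by three bridges of two atoms each: N1 and N9, N6 and N11, C4 and C8.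

Now the forecast, step by step. The forecaster reasoned that this ring should work best with an alkene that could donate into its low-lying empty orbital. It thought that the cyano and trifluoromethyl groups would make partner B a poor donor. It reasoned that the methyl group on C3 should make the ring a slightly weaker acceptor. The forecaster concluded that both effects should weaken the orbital match and push the barrier up. The forecaster expected C3-C4 to stay the longer of the two forming bonds because it would join the carbon with the methyl group to the carbon with the trifluoromethyl group. It expected C7-C8 to be shorter and more developed because C7 should be the more electrophilic ring carbon and the cyano group on C8 should polarize the alkene. The forecaster reasoned that a poorly matched partner should shift the transition state toward the product and concluded that it would be central.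

Now to the calculation, beginning with the geometry. The search ends at a saddle point with a single imaginary frequency of 455i cm-1. In the optimised structure we meet C3-C4 at 2.16 Å at the transition state. The forecast of 2.36 Å for C3-C4 came out 0.20 Å too long. The second new bond appears as C7-C8 at 2.12 Å. The forecast of 2.22 Å for C7-C8 came out 0.10 Å too long, which counts as a hit. For scale, the cage has C3-C4 at 1.56 Å at the product end of the path and C7-C8 at 1.56 Å.

A length is one measure of a bond, and the electrons give a second one. By bond order is meant the Wiberg bond order in the IAO basis, by charge the IAO charge, at B3LYP-D3(BJ)/def2-SVP. The two new bonds show a bond order of 0.38 for C3-C4 at the transition state and a bond order of 0.37 for C7-C8. The two nitrogen pairs show a bond order of 1.61 for N6-N11 and a bond order of 1.64 for N1-N9. Around C3 the ring has a bond order of 1.19 for C3-N1 and a bond order of 1.21 for C3-N6. Around C7 it has a bond order of 1.20 for N9-C7 and a bond order of 1.25 for N11-C7. Partner B keeps a bond order of 1.40 for C4-C8. On average the two forming bonds stand at 41% of their change in bond order. On the question of where the transition state stands on the path, the blind forecast that the transition state would be central holds: the transition state is central. C3-C4 and C7-C8 are about equally far along at the transition state. Along the path the bonds change in one stage, and along the path C3-C4 and C7-C8 change together.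

The two molecules at this point carry a net charge of 0.01 e on partner A at the transition state and a net charge of -0.01 e on partner B at the transition state. Next come the frontier orbitals of the separate partners. The gap from the HOMO of partner A to the LUMO of partner B at B3LYP-D3(BJ)/def2-SVP, 4.0 eV, is smaller than the gap from the HOMO of partner B to the LUMO of partner A at B3LYP-D3(BJ)/def2-SVP, 5.7 eV.

That leaves the energy. For all that comes now, unless something else is named, barriers are counted from the separated molecules and given in electronic energy, in the gas phase, at ωB97M-V/def2-TZVP//B3LYP-D3(BJ)/def2-SVP. Bending the partners into their transition-state shapes has a price: the electronic distortion energy of partner A at B3LYP-D3(BJ)/def2-SVP in the gas phase, 21.0 kcal/mol, is larger than that of partner B, 15.6 kcal/mol. Bringing the two distorted partners into contact gives an electronic interaction energy of -20.0 kcal/mol between the two distorted partners at the transition state at B3LYP-D3(BJ)/def2-SVP in the gas phase. The reaction as a whole carries a reaction energy of -20.8 kcal/mol between the separate, relaxed molecules of the two sides, in electronic energy at ωB97M-V/def2-TZVP//B3LYP-D3(BJ)/def2-SVP in the gas phase.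

Now the climb. A first figure for it is a barrier of 16.7 kcal/mol above the separated molecules, in electronic energy at B3LYP-D3(BJ)/def2-SVP in the gas phase. The figure on which this account rests is a barrier of 21.3 kcal/mol above the separated molecules, in electronic energy at ωB97M-V/def2-TZVP//B3LYP-D3(BJ)/def2-SVP in the gas phase. The blind forecast of 24.0 kcal/mol for the barrier in electronic energy above the separated molecules at ωB97M-V/def2-TZVP//B3LYP-D3(BJ)/def2-SVP in the gas phase came out 2.7 kcal/mol too high.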